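Reading `C/[N:8]=[N+:1](\C)[N-:6]C(=O)C(F)(F)F.C[C:5](C)=[CH2:2]>>C[N:8]1[N:1](C)[N:6](C(=O)C(F)(F)F)[C:5](C)(C)[CH2:2]1` from left to right, the bonds that have to be made are N8-C2 and N6-C5. Which have to be broken? None outright: N8-N1 drops to a single bond, and C2-C5 drops to a single bond.

As drawn, from left to right, this step is a 1,3-dipolar cycloaddition of an azimine to an alkene.

What is the molecule on the left? `C/[N:8]=[N+:1](\C)[N-:6]C(=O)C(F)(F)F` is the azimine, an open chain of three nitrogen atoms in the order N8, N1, N6. N8 carries a methyl group and is doubly bonded to N1. N1 carries another methyl group and a formal positive charge. N6, at the other end of the chain, carries a formal negative charge and a trifluoroacetyl group.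

And its partner? `[CH2:2]=[C:5](C)C` is the alkene, whose double bond joins C2 to C5. C2 is a methylene end with two hydrogens, and C5 carries two methyl groups.

What stands on the right? `C[N:8]1[CH2:2][C:5](C)(C)[N:6](C(=O)C(F)(F)F)[N:1]1C` is one molecule where there were two, a saturated ring of five atoms: C2, C5, N6, N1, N8. N1 and N6 carry no formal charge in it.

Which end of the alkene meets which end of the chain? As drawn, the methylene carbon C2 is bonded to the nitrogen with the methyl group, and C5 to the nitrogen with the trifluoroacetyl group.

A reaction energy here is the product side's energy less the reactant side's, taken between the separate, relaxed molecules of the two sides; in this class two molecules become one; the geometries, the harmonic frequencies and the energies all come from one level, B3LYP-D3(BJ)/def2-SVP in the gas phase. A correction of +4.8 kcal/mol leads from this step's reaction energy of -46.5 kcal/mol in electronic energy to -41.7 kcal/mol with zero-point energy. Every vibration keeps some energy even at absolute zero, its zero-point energy; where two molecules join, part of their translation and rotation turns into new vibrations, which add to the product side's zero-point energy. Leaving the class aside and counting all 22,029 computed steps in which two molecules become one, none larger than 28 non-hydrogen atoms, +4.5 kcal/mol is the median correction, and from +3.4 kcal/mol to +5.6 kcal/mol lie four in five; so a step of no known class is estimated by its electronic reaction energy plus 4.5 kcal/mol, with 1.1 kcal/mol as the margin. That count is mostly of cycloadditions, though, and a whole class of any kind can lie outside its margin. Set apart as this class, 232 counted steps show a median correction of +4.6 kcal/mol, with +4.2 kcal/mol to +5.1 kcal/mol for four in five; this step lies inside that range. For a further step of the class: add 4.6 kcal/mol to its electronic reaction energy to obtain the one with zero-point energy; margin 0.5 kcal/mol, as far as that range reaches from the median; what the margin covers is the correction's spread, not the error of a reaction energy. Here the rule by the count of molecules yields -42.0 kcal/mol and the calculation -41.7 kcal/mol: a gap of 0.3 kcal/mol, inside that rule's margin of 1.1 kcal/mol. With the class known, -46.5 kcal/mol plus 4.6 kcal/mol comes to -41.9 kcal/mol, which leaves 0.2 kcal/mol to the computed -41.7 kcal/mol, inside the class's margin of 0.5 kcal/mol; on this step the class's rule is the closer of the two.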